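`C=C[C:6]#[N+:4][O-:1].CN(C)C(=O)[C:3]#[N:9]`

Let us start with the ring of five atoms in which the bonds change: O1, N4 and C6 from one partner, C3 and N9 from the other. Here is the step as drawn: `C=C[C:6]#[N+:4][O-:1].CN(C)C(=O)[C:3]#[N:9]>>C=C[c:6]1[n:4][o:1][c:3](C(=O)N(C)C)[n:9]1`. On the left, O1 carries the negative formal charge and N4 the positive one. N4 is triple-bonded to C6, and C6 carries the vinyl group. In the other partner, C3 and N9 are joined by a triple bond, and C3 bears the dimethylamide group. On the right, all five atoms stand in one ring. Reading across the arrow, we see two bonds form: C6-N9 and O1-C3.

As drawn, from left to right, this step is a 1,3-dipolar cycloaddition of a nitrile oxide to a nitrile.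

So what do we want to ask? How high is the barrier of this step, and from which zero do we count it? Does the number stay put when we change the level?

The level is ωB97M-V/def2-TZVP//B3LYP-D3(BJ)/def2-SVP in the gas phase and the energies are given in electronic energy, unless something else is named; a barrier is counted from the separated molecules. For our step, the calculation gives a barrier in electronic energy above the separated molecules at ωB97M-V/def2-TZVP//B3LYP-D3(BJ)/def2-SVP in the gas phase that comes to 10.7 kcal/mol.

Now look at the reactant end of the path. The two partners form a complex there, and that minimum is a starting point of its own. Taking it as our zero, we write down a barrier in electronic energy above the complex of the two partners at ωB97M-V/def2-TZVP//B3LYP-D3(BJ)/def2-SVP in the gas phase that comes to 18.6 kcal/mol.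

How far apart do the two zeros lie? Counted from the complex of the two partners the barrier in electronic energy at B3LYP-D3(BJ)/def2-SVP in the gas phase is 9.6 kcal/mol higher than counted from the separated molecules. Keep basis-set superposition in mind: with a double-zeta basis, partners that sit close use each other's basis functions, so the complex and the saddle point both come out a few kcal/mol too low relative to the separated molecules.

Let us turn to the second question. We keep the optimised structures and vary the level. What does each one give? On the geometries optimised at B3LYP-D3(BJ)/def2-SVP, the saddle point's and those of the minima on both sides, the barrier in electronic energy above the separated molecules in the gas phase comes to 6.9 kcal/mol at B3LYP-D3(BJ)/def2-SVP, 7.0 kcal/mol at PBE0-D3(BJ)/def2-SVP, 9.1 kcal/mol at PBE0-D3(BJ)/def2-TZVP, 13.7 kcal/mol at ωB97X-D/def2-TZVP and 10.7 kcal/mol at ωB97M-V/def2-TZVP.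

We can also take the shifts one at a time, each against the level of the geometry. Going from B3LYP-D3(BJ)/def2-SVP to PBE0-D3(BJ)/def2-SVP//B3LYP-D3(BJ)/def2-SVP, in electronic energy in the gas phase, moves the barrier, counted from the separated molecules, by 0.1 kcal/mol, which counts as about the same. Next on the board, going from B3LYP-D3(BJ)/def2-SVP to PBE0-D3(BJ)/def2-TZVP//B3LYP-D3(BJ)/def2-SVP, in electronic energy in the gas phase, raises the barrier, counted from the separated molecules, by 2.2 kcal/mol. And for the third, going from B3LYP-D3(BJ)/def2-SVP to ωB97X-D/def2-TZVP//B3LYP-D3(BJ)/def2-SVP, in electronic energy in the gas phase, raises the barrier, counted from the separated molecules, by 6.8 kcal/mol.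

Where does the step lead, once the ring has closed?

The path has a reaction energy in electronic energy between the minima at the two ends of the path at B3LYP-D3(BJ)/def2-SVP in the gas phase that comes to -43.3 kcal/mol.

The step shows a reaction energy in electronic energy between the minima at the two ends of the path at ωB97M-V/def2-TZVP//B3LYP-D3(BJ)/def2-SVP in the gas phase that comes to -50.6 kcal/mol.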